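The question asks how high the barrier of this step stands and how that height depends on the kind of energy and the level of theory quoted. In `CC[C:1]#[N+:8][O-:9]` an ethyl group sits on C1, and C1 is triple-bonded to N8, which carries O9 with its negative formal charge. In `CCO[C:3]#[CH:6]` an ethoxy group sits on C3, and C6 at the other end of the triple bond bears one hydrogen. The step as drawn is `CC[C:1]#[N+:8][O-:9].CCO[C:3]#[CH:6]>>CCO[c:3]1[o:9][n:8][c:1](CC)[cH:6]1`. C1-C6 forms and O9-C3 forms, so a ring of five atoms closes in the product, with the ethyl group on C1 and the ethoxy group on C3. The step drawn here, read from left to right, is a 1,3-dipolar cycloaddition of a nitrile oxide to an alkyne.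

The forecaster reasoned that the ethoxy group should donate into the alkyne and make C6 the nucleophilic end. It reasoned that C6 should then attack the electrophilic C1. The forecaster judged the alkyne a stiffer partner than an alkene, but it reasoned that this polar match should ease the climb against a plain alkyne. The forecaster reasoned as well that turning two pi bonds into two sigma bonds should take the reaction downhill. It expected the new ring to push the energy further down, and it expected the bare electronic energy to make that drop look larger still.

For every figure below, unless the sentence names something else, read every energy as electronic energy at ωB97M-V/def2-TZVP on geometries from B3LYP-D3(BJ)/def2-SVP in the gas phase and every barrier as measured from the separated molecules. The saddle point stands at a barrier of 13.1 kcal/mol above the separated molecules, in electronic energy at ωB97M-V/def2-TZVP//B3LYP-D3(BJ)/def2-SVP in the gas phase. On the height of that saddle point, the blind forecast of 12.0 kcal/mol for the barrier in electronic energy above the separated molecules at ωB97M-V/def2-TZVP//B3LYP-D3(BJ)/def2-SVP in the gas phase proved 1.1 kcal/mol too low, which counts as a hit.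

Zero-point energy is the vibrational energy that a molecule keeps even in its lowest state. Including that term gives a barrier of 13.5 kcal/mol above the separated molecules, in electronic energy with zero-point energy at ωB97M-V/def2-TZVP//B3LYP-D3(BJ)/def2-SVP in the gas phase. The next kind of energy, enthalpy, comes in at a barrier of 13.2 kcal/mol above the separated molecules, in enthalpy at ωB97M-V/def2-TZVP//B3LYP-D3(BJ)/def2-SVP in the gas phase. Free energy is the next stop, with a barrier of 25.3 kcal/mol above the separated molecules, in free energy (harmonic, 1 atm) at ωB97M-V/def2-TZVP//B3LYP-D3(BJ)/def2-SVP in the gas phase. The treatment of low modes then enters, giving a barrier of 26.2 kcal/mol above the separated molecules, in free energy (low modes after Grimme, 1 atm) at ωB97M-V/def2-TZVP//B3LYP-D3(BJ)/def2-SVP in the gas phase. The standard state is the last thing varied, and it brings a barrier of 23.4 kcal/mol above the separated molecules, in free energy (harmonic, 1 M) at ωB97M-V/def2-TZVP//B3LYP-D3(BJ)/def2-SVP in the gas phase beside a barrier of 24.3 kcal/mol above the separated molecules, in free energy (low modes after Grimme, 1 M) at ωB97M-V/def2-TZVP//B3LYP-D3(BJ)/def2-SVP in the gas phase.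

The geometries now stay fixed while the level changes. The barrier in electronic energy above the separated molecules in the gas phase, always with the saddle point and the minima on both sides as optimised at B3LYP-D3(BJ)/def2-SVP, comes to 7.6 kcal/mol at B3LYP-D3(BJ)/def2-SVP, 11.7 kcal/mol at B3LYP/6-31G(d), 11.5 kcal/mol at M06-2X/6-31G(d), 11.8 kcal/mol at ωB97X-D/def2-SVP and 13.1 kcal/mol at ωB97M-V/def2-TZVP. Set against the level of the geometries themselves, going from B3LYP-D3(BJ)/def2-SVP to B3LYP/6-31G(d)//B3LYP-D3(BJ)/def2-SVP, in electronic energy in the gas phase, raises the barrier, counted from the separated molecules, by 4.1 kcal/mol. Likewise, going from B3LYP-D3(BJ)/def2-SVP to M06-2X/6-31G(d)//B3LYP-D3(BJ)/def2-SVP, in electronic energy in the gas phase, raises the barrier, counted from the separated molecules, by 3.9 kcal/mol. And in the third comparison, going from B3LYP-D3(BJ)/def2-SVP to ωB97X-D/def2-SVP//B3LYP-D3(BJ)/def2-SVP, in electronic energy in the gas phase, raises the barrier, counted from the separated molecules, by 4.2 kcal/mol.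

Where the step leads is the last question. The path ends at a reaction energy that comes to -88.7 kcal/mol between the minima at the two ends of the path, in electronic energy at ωB97M-V/def2-TZVP//B3LYP-D3(BJ)/def2-SVP in the gas phase. Beside it stands a reaction energy that comes to -83.1 kcal/mol between the minima at the two ends of the path, in electronic energy at B3LYP-D3(BJ)/def2-SVP in the gas phase. The calculation also yields a reaction energy that comes to -93.9 kcal/mol between the separate, relaxed molecules of the two sides, in electronic energy at ωB97M-V/def2-TZVP//B3LYP-D3(BJ)/def2-SVP in the gas phase. The blind forecast of -65.0 kcal/mol for the reaction energy in electronic energy between the separate, relaxed molecules of the two sides at ωB97M-V/def2-TZVP//B3LYP-D3(BJ)/def2-SVP in the gas phase proved 28.9 kcal/mol too high.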